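`Cl[CH2:4][C:2]([CH:7]=[N+:8]=[N-:6])=[O:1]`

Both structures carry the same reacting core. The diazo carbon C7 is bonded to N8, with N6 at the end of the diazo unit, and C7 is also bonded to the carbonyl carbon C2. On the other side of C2 stands the methylene carbon C4. The two reactants are `[N-:6]=[N+:8]=[CH:7][C:2](=[O:1])[CH2:4]Cl`, the chloro member, and `[N-:6]=[N+:8]=[CH:7][C:2](=O)[CH2:4]C(F)(F)F`, the trifluoromethyl member. The one change is the group on C4: a chlorine in the first and a trifluoromethyl group in the second. Both groups stand directly on C4, an atom that gains one bond and loses another in this rearrangement. C4-C7 forms, C4-C2 breaks and C7-N8 breaks, which gives dinitrogen and a ketene.

The forecaster pictured C4 passing through a bridged arrangement between C2 and C7 and carrying a share of positive character there. It reasoned that chlorine would withdraw inductively but would also feed its lone pairs into that centre. The trifluoromethyl group should offer no such donation and should pull density out of the bond that must shift. The forecaster judged this second pattern the more damaging. The forecaster concluded that the chloro member would have the lower barrier and would lie below the other by a clear gap.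

What follows is electronic energy at ωB97M-V/def2-TZVP on geometries from B3LYP-D3(BJ)/def2-SVP in the gas phase wherever nothing else is named, with each barrier counted from the reactant at its lowest located minimum. On the ordering of the two members, the blind forecast that the chloro member would have the lower barrier does not hold: the barrier in electronic energy above the reactant at its lowest located minimum at ωB97M-V/def2-TZVP//B3LYP-D3(BJ)/def2-SVP in the gas phase for the trifluoromethyl member, 36.8 kcal/mol, is lower than that for the chloro member, 38.0 kcal/mol. The blind forecast of 2.0 kcal/mol for the gap by which the chloro member would lie below the other, both barriers taken in electronic energy above the reactant at its lowest located minimum at ωB97M-V/def2-TZVP//B3LYP-D3(BJ)/def2-SVP in the gas phase, came out 3.2 kcal/mol too large. In the calculation, the barrier in electronic energy above the reactant at its lowest located minimum at ωB97M-V/def2-TZVP//B3LYP-D3(BJ)/def2-SVP in the gas phase of the trifluoromethyl member lies 1.2 kcal/mol below that of the chloro member. Among the energies from the geometry optimisations, the barrier in electronic energy above the reactant at its lowest located minimum at B3LYP-D3(BJ)/def2-SVP in the gas phase for the trifluoromethyl member, 47.7 kcal/mol, is lower than that for the chloro member, 49.0 kcal/mol.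

What do the two transition states look like? Bond orders are Wiberg bond orders in the IAO basis, at B3LYP-D3(BJ)/def2-SVP. The transition state is central in both members. The changed group stands on C4. The bonds to ask about are then C4-C7 and C4-C2, the two that C4 exchanges. The chloro member shows lengths of 2.20 Å for C4-C7 and 1.62 Å for C4-C2 and 2.21 Å for C7-N8 at the transition state of the chloro member. The trifluoromethyl member shows lengths of 2.18 Å for C4-C7 and 1.62 Å for C4-C2 and 2.27 Å for C7-N8 at the transition state of the trifluoromethyl member. The two members are about the same in the C4-C7 distance, the C4-C2 distance, the mean share of their change in bond order that the three forming and breaking bonds have made and the synchronicity, all at the transition state.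

Within each member, the three bonds can also be set against one another. At the transition state of the chloro member, C4-C2 and C4-C7 are about equally far along, and at the transition state of the chloro member, C7-N8 is further along than C4-C2. C7-N8 is further along than C4-C7 at the transition state of the trifluoromethyl member, and at the transition state of the trifluoromethyl member, C7-N8 is further along than C4-C2. At the product end of the step, with dinitrogen and the ketene apart, the reaction energy in electronic energy between the separate, relaxed molecules of the two sides at ωB97M-V/def2-TZVP//B3LYP-D3(BJ)/def2-SVP in the gas phase for the chloro member, -34.3 kcal/mol, and that for the trifluoromethyl member, -35.2 kcal/mol, are about the same.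

One bond remains to be compared across the pair: C7-N8, the link to the departing dinitrogen. C7-N8 at the transition state of the trifluoromethyl member, 2.27 Å, is longer than that bond at the transition state of the chloro member, 2.21 Å. How does the barrier go with the C7-N8 distance at the transition state? In this pair the lower barrier in electronic energy above the reactant at its lowest located minimum at ωB97M-V/def2-TZVP//B3LYP-D3(BJ)/def2-SVP in the gas phase goes with the longer C7-N8 distance at the transition state.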